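`C[C:7]1=[CH:5][C:9](=O)[C@:6]1(C)C(F)(F)F`

On the drawing, C6 carries a methyl group and a trifluoromethyl group, its ring neighbour C7 carries a methyl group, C5 carries one hydrogen, and C9 carries the ketone oxygen. The reaction as drawn is `C[C:7]1=[CH:5][C:9](=O)[C@:6]1(C)C(F)(F)F>>C/[C:7]([CH:5]=[C:9]=O)=[C:6](/C)C(F)(F)F`. The step drawn here, read from left to right, is an electrocyclic ring opening of a cyclobutenone to a vinylketene.

The starting material, `C[C:7]1=[CH:5][C:9](=O)[C@:6]1(C)C(F)(F)F`, is a ring of four carbons. Going round it, C6 is bonded to C7, C7 to C5, C5 to C9, and C9 back to C6. C7 and C5 share the ring double bond, and C9 is the ketone carbon. C6 is the saturated corner of the ring: a quaternary carbon, bonded to four other carbons and drawn as a stereocentre. The two fluorinated and ketone-bearing corners, C6 and C9, are directly bonded.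

All four ring bonds take part. C9-C6 breaks, and it is the one bond lost, so the ring opens at that point. C5-C7 drops to a single bond. C9-C5 rises to a double bond, and C7-C6 rises to a double bond. No new bond joins two atoms that were unbonded in the starting material, and nothing enters or leaves, so the two structures are isomers.

The product, `C/[C:7]([CH:5]=[C:9]=O)=[C:6](/C)C(F)(F)F`, is an open chain. What is new in it is the ketene end, where C9 now bears two double bonds, one to oxygen and one to C5, and the alkene between C7 and C6. C6 now bears its methyl and trifluoromethyl groups on a doubly bonded carbon, and its stereocentre is gone.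

Counted from the reactant at its lowest located minimum: electronic energies, gas phase, geometries from B3LYP-D3(BJ)/def2-SVP throughout. -0.2 kcal/mol: by so much this step's barrier moves from B3LYP/def2-SVP, 28.7 kcal/mol, to B3LYP-D3(BJ)/def2-SVP, 28.5 kcal/mol. Of its class 578 steps are computed alike: for them that move has a median of -0.5 kcal/mol, and eight of ten lie between -1.3 kcal/mol and +0.1 kcal/mol: this step lies inside that span. A small median move, -0.5 kcal/mol: on a next step of this class computed alike allow for 0.8 kcal/mol around the barrier at B3LYP/def2-SVP with the median added: so near the sum came to the barrier at B3LYP-D3(BJ)/def2-SVP in eight of ten or more of these steps. For this step the sum is 28.2 kcal/mol and the barrier at B3LYP-D3(BJ)/def2-SVP 28.5 kcal/mol: 0.3 kcal/mol apart, within the allowance.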